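`[H]/N=C(C)/C(C)=[N:5]\[H].[N:2]#[N:7]`

Dinitrogen adds across the N5-H5 bond of a diimine: `[H]/N=C(C)/C(C)=[N:5]\[H].[N:2]#[N:7]>>[H]/N=C(C)/C(C)=[N:5]/[N:2]=[N:7]\[H]`. How high is the barrier, and what is the reaction energy? The energies are electronic energies at B3LYP-D3/TZVP in the gas phase, each side as the set optimised it, each molecule on its own: the energies and the saddle point come from the RGD1 data set, which assigned the saddle point to this reaction with a trained classifier and reports no path followed from it at a DFT level. Ours are the bond orders (Wiberg, IAO basis) and the IAO charges, at B3LYP-D3(BJ)/def2-SVP on the set's geometries.

What has to be known before anything else is which bonds change. In the reactants H5 is bonded to N5, and N2 and N7 share a triple bond. In the product N5 is bonded to N2, the former H5 is bonded to N7, and the bond between N2 and N7 is drawn double. So N5-N2 forms, N7-H5 forms, N5-H5 breaks, and N2-N7 drops to a double bond. The reacting atoms N5, H5, N7 and N2 form a ring of four atoms at the transition state.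

What would one expect for the height? The forecaster reasoned that dinitrogen is a poor base and a poor acceptor, so that neither of its atoms should engage easily with the imine. It thought that the methyl groups and the second imine group would give little help. A four-membered ring should also allow only poor orbital overlap, so the forecaster expected a very high barrier. For the geometry, the forecaster pictured a saddle point close to the product, with N5-H5 well stretched, and it expected N5-N2 to be largely made.

How high, then? The computed saddle point gives an 84.5 kcal/mol barrier above the separate reactants. On that height: the blind forecast of 74.0 kcal/mol for the barrier lies 10.5 kcal/mol under the calculated value. Where does the product stand? The two sides differ by a reaction energy that comes to 61.0 kcal/mol. What the way back costs is a reverse barrier of 23.4 kcal/mol above the product.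

How far apart are the ring atoms? The optimised geometry has 1.14 Å for N7-H5 and 2.03 Å for N5-N2 and 1.68 Å for N5-H5 at the transition state. The forecast of 1.62 Å for N5-N2 is 0.41 Å shorter than the calculated value. For the bond that breaks, the forecast of 1.38 Å for N5-H5 is 0.30 Å shorter than the calculated value. How far has each bond come? In bond order, N5-N2 has made 41% of its change in bond order, and N5-H5 has made 71% of its change in bond order.

Answer: a barrier of 84.5 kcal/mol above the separate reactants at B3LYP-D3/TZVP; a reaction energy of 61.0 kcal/mol at B3LYP-D3/TZVP.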